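The step on the page is `CC(=O)/[CH:7]=[N+:5](/C)[O-:6].C/[N:2]=[CH:9]/CC(F)F>>CC(=O)[C@@H:7]1[N:5](C)[O:6][C@H:9](CC(F)F)[N:2]1C`. Start with what hangs on the reacting atoms. C7 carries one hydrogen and an acetyl group, and its double bond runs to N5, which bears a methyl group and a formal plus charge. O6, single-bonded to N5, bears the formal minus charge. In the partner, N2 carries a methyl group, and C9 carries one hydrogen and a chain ending in a carbon with two fluorines. Two bonds form, C7-N2 and O6-C9, so a five-membered ring closes with N5 and O6 side by side in it. C7-N5 drops to a single bond, and N2-C9 drops to a single bond. The step drawn here, read from left to right, is a 1,3-dipolar cycloaddition of a nitrone to an imine. The transition state in question is endo, with the acetyl carbonyl group s-cis to the C7-N5 double bond.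

How high is the climb to that saddle point? And how much does the figure depend on what we choose to call the barrier: which kind of energy, which method on the same geometries, which surrounding medium?

The setting, unless another is named: electronic energy, ωB97M-V/def2-TZVP//B3LYP-D3(BJ)/def2-SVP, the gas phase, with a barrier measured from the separated molecules. For the bare climb the calculation finds a barrier of 13.7 kcal/mol above the separated molecules, in electronic energy at ωB97M-V/def2-TZVP//B3LYP-D3(BJ)/def2-SVP in the gas phase. Zero-point energy comes next, and with it the climb stands at a barrier of 14.9 kcal/mol above the separated molecules, in electronic energy with zero-point energy at ωB97M-V/def2-TZVP//B3LYP-D3(BJ)/def2-SVP in the gas phase. Enthalpy brings a barrier of 14.4 kcal/mol above the separated molecules, in enthalpy at ωB97M-V/def2-TZVP//B3LYP-D3(BJ)/def2-SVP in the gas phase.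

The barrier that goes straight into a rate equation is the gap between the saddle point and the starting molecules at a set temperature. Free energy, in its harmonic form, starts at a barrier of 28.5 kcal/mol above the separated molecules, in free energy (harmonic, 1 atm) at ωB97M-V/def2-TZVP//B3LYP-D3(BJ)/def2-SVP in the gas phase. With the low modes treated after Grimme, the figure is a barrier of 29.1 kcal/mol above the separated molecules, in free energy (low modes after Grimme, 1 atm) at ωB97M-V/def2-TZVP//B3LYP-D3(BJ)/def2-SVP in the gas phase. The standard state is the remaining choice, and the harmonic treatment there yields a barrier of 26.6 kcal/mol above the separated molecules, in free energy (harmonic, 1 M) at ωB97M-V/def2-TZVP//B3LYP-D3(BJ)/def2-SVP in the gas phase. For the low-mode treatment at that same state, the calculation arrives at a barrier of 27.2 kcal/mol above the separated molecules, in free energy (low modes after Grimme, 1 M) at ωB97M-V/def2-TZVP//B3LYP-D3(BJ)/def2-SVP in the gas phase.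

Now keep the geometries and swap the method. With the saddle point and the minima on both sides kept as optimised at B3LYP-D3(BJ)/def2-SVP, the barrier in electronic energy above the separated molecules in the gas phase comes to 10.5 kcal/mol at B3LYP-D3(BJ)/def2-SVP, 12.7 kcal/mol at M06-2X/6-311+G(d,p), 10.5 kcal/mol at M06-2X/6-31G(d) and 13.7 kcal/mol at ωB97M-V/def2-TZVP. Set against the method that produced the geometries, in electronic energy in the gas phase, the change from B3LYP-D3(BJ)/def2-SVP to M06-2X/6-311+G(d,p)//B3LYP-D3(BJ)/def2-SVP raises the barrier, counted from the separated molecules, by 2.2 kcal/mol. On those same geometries, in electronic energy in the gas phase, the change from B3LYP-D3(BJ)/def2-SVP to M06-2X/6-31G(d)//B3LYP-D3(BJ)/def2-SVP moves the barrier, counted from the separated molecules, by 0.0 kcal/mol: the two values count as about the same.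

The surrounding medium is the last thing to vary. At B3LYP-D3(BJ)/def2-SVP, in electronic energy, a conductor-like polarizable continuum model of acetonitrile in place of the gas phase raises the barrier, counted from the separated molecules, by 2.0 kcal/mol, and at B3LYP-D3(BJ)/def2-SVP, in electronic energy, the SMD (solvation model based on density) continuum model of acetonitrile in place of the gas phase raises the barrier, counted from the separated molecules, by 2.0 kcal/mol. For the second medium, at B3LYP-D3(BJ)/def2-SVP, in electronic energy, a conductor-like polarizable continuum model of toluene in place of the gas phase raises the barrier, counted from the separated molecules, by 1.3 kcal/mol, and at B3LYP-D3(BJ)/def2-SVP, in electronic energy, the SMD (solvation model based on density) continuum model of toluene in place of the gas phase raises the barrier, counted from the separated molecules, by 1.8 kcal/mol.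

The ring closure carries a -7.4 kcal/mol reaction energy between the minima at the two ends of the path, in electronic energy at B3LYP-D3(BJ)/def2-SVP in the gas phase. The step ends with a -15.5 kcal/mol reaction energy between the minima at the two ends of the path, in electronic energy at ωB97M-V/def2-TZVP//B3LYP-D3(BJ)/def2-SVP in the gas phase.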